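A: Read the reactant `C[O:8][CH:3](O)[O:7][CH3:4]` as drawn. C3 bears a hydrogen, a hydroxyl group and two methoxy groups. One methoxy oxygen is O7, which holds the methyl carbon C4. The other is O8, which holds its own methyl group.

B: And the products?

A: `O[CH:3]=[O:7]` and `C[O:8][CH3:4]`. Between the two drawings C3-O8 breaks, C4-O7 breaks, and C4-O8 forms. C3-O7 rises to a double bond. The four reacting atoms make a ring of four.

B: What would one expect from the structures alone?

A: The forecaster reasoned that the lone pairs on the hydroxyl oxygen and on O7 would help O8 leave C3. It expected that bond to be stretched a long distance at the transition state. The forecaster thought the handing over of the methyl group would be the hard part, since the small ring should force the angle at C4 away from the linear arrangement that such a transfer would want. It also argued that the methyl carbon has no substituent that could steady a positive charge, so the forecaster expected a high barrier. The new bond to C4 was expected to be long as well, and the forecaster inferred that the cleavage at C3 would be the more advanced of the two changes.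

B: Whose numbers do we have?

A: A word on where they come from. The energies are electronic energies at B3LYP-D3/TZVP in the gas phase, each side as the set optimised it, each molecule on its own: the energies and the saddle point come from the RGD1 data set, which assigned the saddle point to this reaction with a trained classifier and reports no path followed from it at a DFT level. Ours are the bond orders (Wiberg, IAO basis) and the IAO charges, at B3LYP-D3(BJ)/def2-SVP on the set's geometries.

B: How long are the three bonds at the saddle point?

A: The calculation gives lengths of 2.02 Å for C4-O8 and 2.12 Å for C4-O7 and 1.51 Å for C3-O8 at the transition state. On the new bond: the forecast of 2.05 Å for C4-O8 came out 0.03 Å too long, which counts as a hit. On the bond from C3 to the leaving oxygen: the forecast of 2.05 Å for C3-O8 came out 0.54 Å too long.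

B: How far has each breaking bond come?

A: In shares of bond order, C4-O7 stands at 56% of its change in bond order, and C3-O8 stands at 22% of its change in bond order. C4-O7 is further along than C3-O8 at the transition state.

B: And the forming bond against the cleavage at C3?

A: For the forming bond, C4-O8 stands at 41% of its change in bond order at the transition state. On that pair: the blind forecast that C3-O8 would be further along than C4-O8 at the transition state has the numbers leaning against it: they put C4-O8 ahead, though not by enough on every measure for a firm call.

B: Where does the saddle point stand overall?

A: The transition state is early.

B: How high is the barrier?

A: The calculation gives a barrier of 66.5 kcal/mol above the reactant. On that height: the blind forecast of 58.0 kcal/mol for the barrier came out 8.5 kcal/mol too low.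

B: How do the two sides compare?

A: The calculation gives a reaction energy that comes to 2.7 kcal/mol. For the back reaction it gives a reverse barrier above the separate products that comes to 63.8 kcal/mol.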